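`O=Cc1ccc(-[c:6]2[n:4][s:9][c:5](=O)[o:3]2)cc1`

Student: How high is the barrier for this ring to lose carbon dioxide, and how much does that number depend on the level of theory?

Tutor: Start with the bonds. Two bonds have to break, C6-O3 and S9-C5, and the drawn products show no new link between atoms that were apart. C5-O3 rises to a double bond, and C5 ends up at the centre of `O=[C:5]=[O:3]`. C6-N4 is drawn as a triple bond in `O=Cc1ccc([C:6]#[N+:4][S-:9])cc1`. The reactant, `O=Cc1ccc(-[c:6]2[n:4][s:9][c:5](=O)[o:3]2)cc1`, carries a five-membered ring made of C6, N4, S9, C5 and O3, and the aldehyde group on the benzene ring stays as it is.

What does the climb to the saddle point cost, and what does the whole step cost? How far do those numbers differ from level to level? The saddle point and the minima on both sides were optimised at B3LYP-D3(BJ)/def2-SVP, and every other level here is a single point on those geometries. For what comes now, the level is B3LYP-D3(BJ)/def2-SVP in the gas phase and the energies are given in electronic energy, unless something else is named; a barrier is counted from the reactant at its lowest located minimum.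

The climb from the ring comes out as a 34.4 kcal/mol barrier in electronic energy above the reactant at its lowest located minimum at B3LYP-D3(BJ)/def2-SVP in the gas phase. Between the two sides, the step has a reaction energy of 14.3 kcal/mol in electronic energy between the separate, relaxed molecules of the two sides at B3LYP-D3(BJ)/def2-SVP in the gas phase.

What does B3LYP/6-31G(d) give on these geometries? The climb there is a 35.1 kcal/mol barrier in electronic energy above the reactant at its lowest located minimum at B3LYP/6-31G(d)//B3LYP-D3(BJ)/def2-SVP in the gas phase. For the two sides the calculation has a reaction energy of 10.3 kcal/mol in electronic energy between the separate, relaxed molecules of the two sides at B3LYP/6-31G(d)//B3LYP-D3(BJ)/def2-SVP in the gas phase. Measured by the shift, set against B3LYP-D3(BJ)/def2-SVP, B3LYP/6-31G(d)//B3LYP-D3(BJ)/def2-SVP moves the barrier, counted from the reactant at its lowest located minimum, by 0.7 kcal/mol, which counts as about the same, both in electronic energy in the gas phase.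

Now take B3LYP/def2-SVP. Here the ring faces a 34.6 kcal/mol barrier in electronic energy above the reactant at its lowest located minimum at B3LYP/def2-SVP//B3LYP-D3(BJ)/def2-SVP in the gas phase. The step as a whole carries a reaction energy of 9.5 kcal/mol in electronic energy between the separate, relaxed molecules of the two sides at B3LYP/def2-SVP//B3LYP-D3(BJ)/def2-SVP in the gas phase. The shift reads like this: set against B3LYP-D3(BJ)/def2-SVP, B3LYP/def2-SVP//B3LYP-D3(BJ)/def2-SVP moves the barrier, counted from the reactant at its lowest located minimum, by 0.1 kcal/mol, which counts as about the same, both in electronic energy in the gas phase.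

And what about M06-2X/6-31G(d)? The ring now faces a 42.2 kcal/mol barrier in electronic energy above the reactant at its lowest located minimum at M06-2X/6-31G(d)//B3LYP-D3(BJ)/def2-SVP in the gas phase. Between the two sides stands a reaction energy of 20.3 kcal/mol in electronic energy between the separate, relaxed molecules of the two sides at M06-2X/6-31G(d)//B3LYP-D3(BJ)/def2-SVP in the gas phase. For the shift, set against B3LYP-D3(BJ)/def2-SVP, M06-2X/6-31G(d)//B3LYP-D3(BJ)/def2-SVP raises the barrier, counted from the reactant at its lowest located minimum, by 7.7 kcal/mol, both in electronic energy in the gas phase.

Two levels remain, and they share a functional name while differing in basis set. With ωB97X-D/def2-SVP, what do we get? The opening of the ring has a 41.3 kcal/mol barrier in electronic energy above the reactant at its lowest located minimum at ωB97X-D/def2-SVP//B3LYP-D3(BJ)/def2-SVP in the gas phase. The two sides stand apart by a reaction energy of 18.9 kcal/mol in electronic energy between the separate, relaxed molecules of the two sides at ωB97X-D/def2-SVP//B3LYP-D3(BJ)/def2-SVP in the gas phase. As for the shift, set against B3LYP-D3(BJ)/def2-SVP, ωB97X-D/def2-SVP//B3LYP-D3(BJ)/def2-SVP raises the barrier, counted from the reactant at its lowest located minimum, by 6.9 kcal/mol, both in electronic energy in the gas phase.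

And what about ωB97X-D/def2-TZVP? On the same geometries, the ring has a 41.8 kcal/mol barrier in electronic energy above the reactant at its lowest located minimum at ωB97X-D/def2-TZVP//B3LYP-D3(BJ)/def2-SVP in the gas phase. The step then carries a reaction energy of 17.2 kcal/mol in electronic energy between the separate, relaxed molecules of the two sides at ωB97X-D/def2-TZVP//B3LYP-D3(BJ)/def2-SVP in the gas phase. Its shift completes the set: set against B3LYP-D3(BJ)/def2-SVP, ωB97X-D/def2-TZVP//B3LYP-D3(BJ)/def2-SVP raises the barrier, counted from the reactant at its lowest located minimum, by 7.4 kcal/mol, both in electronic energy in the gas phase.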